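Bonds to make and break in `CCC[C:6](=[CH2:5])[N-:2][N+:3]#[C:4]c1ccccc1>>CCC[C:6]1=[N:2][N:3]=[C:4](c2ccccc2)[CH2:5]1`: C4-C5 forms between the two ends of the chain, N2-C6 rises to a double bond, C6-C5 drops to a single bond, C4-N3 drops to a double bond, and no bond breaks outright. The reactant is one neutral molecule whose reacting chain runs C5, C6, N2, N3, C4. C5 is a methylene end, double-bonded to C6. C6 carries an unbranched propyl group and is joined to N2, which bears the formal minus charge. N3 bears the formal plus charge and is triply bonded to C4, and C4 carries a phenyl group. N2 has only N3 and C6 as neighbours, and N3 has only N2 and C4. The phenyl group stands directly on one end of the new bond, and the propyl group sits one atom away from the other end, C5. The product is a neutral five-membered ring with its two nitrogens adjacent. C5 now links C4 and C6 as a ring methylene, and N2 and N3 have shed their formal charges.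

The numbers of 34 reactions of our own computing, each, as drawn, a 1,5-electrocyclisation of an N-vinyl nitrile imine, stand together on a card (a summary in numbers, counted over reactions of one class) of this reaction's class; these reactions all start from an N-vinyl nitrile imine with phenyl on the nitrile carbon and a group on the vinyl carbon that bears nitrogen. Electronic energies throughout, at ωB97M-V/def2-TZVP//B3LYP-D3(BJ)/def2-SVP in the gas phase; barriers are measured from the minimum at the reactant end of the path. The barriers on the card centre on a median of 13.3 kcal/mol and, for eight of ten, stay between 11.8 kcal/mol and 14.4 kcal/mol. On its own members, one left out at a time, the card's estimate errs by 0.8 kcal/mol on the mean and stays within two kcal/mol for 91% of them. The card's estimate for this reaction, made without it, comes to 13.3 kcal/mol. Computed for this reaction itself, the barrier is 13.3 kcal/mol. Among the card's barriers this one lies inside the span that holds eight of ten. Estimate and calculation agree to the tenth, where the card's mean error is 0.8 kcal/mol. At the saddle point, C4-C5 measures 2.39 Å to 2.45 Å in eight of ten of the card's reactions, 2.42 Å by the card's estimate and 2.39 Å in the calculation.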